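`Cl[C:7]1=[CH:5][CH:3]=[CH:8]CC1.O=C[C:2]#[C:6]c1ccccc1`

The question: what can "the barrier" of this step mean, when one saddle point can be quoted as several correct numbers?

The ring in which the bonds change has six atoms, C7, C5, C3, C8, C2 and C6, and the reaction as drawn is `Cl[C:7]1=[CH:5][CH:3]=[CH:8]CC1.O=C[C:2]#[C:6]c1ccccc1>>O=C[C:2]1=[C:6](c2ccccc2)[C@:7]2(Cl)CC[C@H:8]1[CH:3]=[CH:5]2`. C7, C5, C3 and C8 lie in the ring of the chlorinated molecule, and C7 bears the chlorine. C2 and C6 are the alkyne carbons of the other molecule: C2 carries the aldehyde group, C6 the phenyl ring. Two bonds form, C7-C6 and C8-C2. C7-C5 and C3-C8 each drop to a single bond, C5-C3 rises to a double bond, and C6-C2, triple on the left, is double on the right.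

As drawn, from left to right, this step is a Diels-Alder reaction with an alkyne as the dienophile. Turning an acyl group about its bond to the alkyne carbon can give more than one saddle point, and only one of them is given here, so its barrier is not shown to be the lowest; a check of eight reactions of amide, aldehyde, trifluoromethyl ketone and diester alkynes (b3lyp-d3bj with def2-svp, up to five starts each) found two to four, the two lowest about the same in height on six, close on two.

How high does the saddle point stand? How does that height read in each kind of energy? What does each level of theory give on the same geometries? And where does the step lead?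

Unless something else is named, an energy here is an electronic energy at ωB97M-V/def2-TZVP on geometries from B3LYP-D3(BJ)/def2-SVP in the gas phase and a barrier is counted from the separated molecules. On that footing the step has a 19.2 kcal/mol barrier above the separated molecules, in electronic energy at ωB97M-V/def2-TZVP//B3LYP-D3(BJ)/def2-SVP in the gas phase.

Now the kind of energy changes, one term at a time. With the zero-point term the step has a 20.1 kcal/mol barrier above the separated molecules, in electronic energy with zero-point energy at ωB97M-V/def2-TZVP//B3LYP-D3(BJ)/def2-SVP in the gas phase. The next kind gives a 19.7 kcal/mol barrier above the separated molecules, in enthalpy at ωB97M-V/def2-TZVP//B3LYP-D3(BJ)/def2-SVP in the gas phase.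

The free energy of activation is the free-energy difference between the saddle point, with its reaction coordinate left out, and the separated reactants in a chosen standard state. For this step the calculation puts it at a 33.7 kcal/mol barrier above the separated molecules, in free energy (harmonic, 1 atm) at ωB97M-V/def2-TZVP//B3LYP-D3(BJ)/def2-SVP in the gas phase. A different treatment of the low modes gives a 34.6 kcal/mol barrier above the separated molecules, in free energy (low modes after Grimme, 1 atm) at ωB97M-V/def2-TZVP//B3LYP-D3(BJ)/def2-SVP in the gas phase. Next comes the standard state, with a 31.8 kcal/mol barrier above the separated molecules, in free energy (harmonic, 1 M) at ωB97M-V/def2-TZVP//B3LYP-D3(BJ)/def2-SVP in the gas phase. The low-mode treatment on that standard state gives a 32.7 kcal/mol barrier above the separated molecules, in free energy (low modes after Grimme, 1 M) at ωB97M-V/def2-TZVP//B3LYP-D3(BJ)/def2-SVP in the gas phase.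

Now the geometries stay and the level of theory changes. The barrier in electronic energy above the separated molecules in the gas phase, always with the saddle point and the minima on both sides as optimised at B3LYP-D3(BJ)/def2-SVP, comes to 9.7 kcal/mol at B3LYP-D3(BJ)/def2-SVP, 10.6 kcal/mol at B3LYP-D3(BJ)/6-31G(d), 16.1 kcal/mol at M06-2X/6-311+G(d,p), 18.7 kcal/mol at M06-2X/def2-TZVP and 19.2 kcal/mol at ωB97M-V/def2-TZVP.

The reference for the shifts is the level of the geometries themselves. The same functional with another basis set comes first. Set against B3LYP-D3(BJ)/def2-SVP, B3LYP-D3(BJ)/6-31G(d)//B3LYP-D3(BJ)/def2-SVP moves the barrier, counted from the separated molecules, by 0.9 kcal/mol: the two values count as about the same; both barriers are in electronic energy in the gas phase. Then comes the other functional, with the smaller of its two basis sets. Set against B3LYP-D3(BJ)/def2-SVP, M06-2X/6-311+G(d,p)//B3LYP-D3(BJ)/def2-SVP raises the barrier, counted from the separated molecules, by 6.4 kcal/mol; both barriers are in electronic energy in the gas phase. Its remaining basis set closes the comparison. Set against B3LYP-D3(BJ)/def2-SVP, M06-2X/def2-TZVP//B3LYP-D3(BJ)/def2-SVP raises the barrier, counted from the separated molecules, by 9.0 kcal/mol; both barriers are in electronic energy in the gas phase.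

The step has a reaction energy of -43.1 kcal/mol between the minima at the two ends of the path, in electronic energy at B3LYP-D3(BJ)/def2-SVP in the gas phase. The path has a reaction energy of -46.8 kcal/mol between the minima at the two ends of the path, in electronic energy at ωB97M-V/def2-TZVP//B3LYP-D3(BJ)/def2-SVP in the gas phase.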